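A: Take the groups in the drawing: `Cc1cn([C@H]2C[C@H](O)[C@@H](C[S@+]([O-])C[CH2:8])O2)c(=O)[nH]c1=O.O(C(=O)[CH:7]=[CH2:6])C>>COC(=O)[CH:7][CH2:6][CH2:8]C[S@@+]([O-])C[C@H]1O[C@@H](n2cc(C)c(=O)[nH]c2=O)C[C@@H]1O`. In the substrate, C8 is a terminal methylene carbon with an unpaired electron. Its neighbour is a second methylene, and that one is bonded to the sulfur, which carries the oxygen and a formal plus charge. So the sulfur stands two bonds from C8.

B: And the rest of the substrate?

A: On the far side of the sulfur, a methylene links it to a five-membered ring holding one oxygen. That ring bears a hydroxyl group and a nitrogen-bound heterocycle. In the methyl acrylate, C7 carries the ester group and C6 is the methylene end of the alkene.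

B: Which bonds change?

A: C8-C6 forms. C6-C7 drops to a single bond. In the product, the unpaired electron sits on C7, next to the ester group.

A: What happens here is an attack of a carbon radical on an alkene that carries an acceptor group.

B: How far apart are the two carbons at the transition state, and how much has the alkene bond stretched there?

A: The calculation places C8-C6 at 2.31 Å at the transition state, with C6-C7 at 1.35 Å at the saddle point.

B: What are the values on either side of it?

A: The alkene has C6-C7 measuring 1.33 Å at the reactant end of the path. Beside that come C6-C7 at 1.48 Å in the path's last minimum and C8-C6 at 1.55 Å at the path's end.

B: Now the energies. How high is the climb?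

A: For the energies, barriers count from the complex of both partners, in gas-phase free energy (Grimme's treatment of low modes, 1 atm and 298 K). A neural network potential named OrbMol v2 produced both energies and geometries. The step has a barrier of 8.6 kcal/mol. The barrier is counted from one arrangement and conformer of the partners, and a lower one is not ruled out.

B: And where does the step finish?

A: It carries a -20.3 kcal/mol reaction energy, between the two end minima. The potential imitates ωB97M-V in def2-TZVPD.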